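Notes on this cycloaddition, for later: `N#C[C:5]#[N+:1][O-:8].O=C1C=CC(=O)[CH:9]=[C:7]1Br>>N#C[C:5]1=[N:1][O:8][C@:7]2(Br)C(=O)C=CC(=O)[C@H:9]12`.

Two bonds have to be made, C5-C9 and O8-C7, and neither exists in the starting structures. Nothing breaks outright as drawn. The other changes are changes of bond order: C5-N1 drops to a double bond, from the triple bond in `N#C[C:5]#[N+:1][O-:8]`, and C9-C7 drops to a single bond, from the ring double bond in `O=C1C=CC(=O)C(Br)=C1`. N1-O8 is drawn as a single bond on both sides, with a formal plus on N1 and a formal minus on O8 in the reactant and no formal charge on either atom in the product.

Now the partners, one at a time. The nitrile oxide is a short chain: a cyano group on C5, then the triple bond to N1, then O8 on N1. Its two ends for new bonds are C5 and O8, with N1 between them. The quinone is a six-membered ring with two carbonyl groups. C7 carries the bromine, C9 carries a hydrogen, and each of the two stands next to a carbonyl carbon. The ring's other carbon-carbon double bond stands unchanged in the product.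

The drawn pairing puts C5 on C9 and O8 on C7. C7 ends up with four neighbours: bromine, O8, C9 and a carbonyl carbon. C9 ends up with C5, C7, a carbonyl carbon and its hydrogen, and both are stereocentres in the product as drawn. The cyano group stays on C5. Both new bonds belong to this one step, and at the saddle point the reacting atoms form a ring of five atoms: C5, N1, O8, C7 and C9. How high is the barrier to reach that ring?

Each number in a solvent rests on single points at the gas-phase geometries, in electronic energy at B3LYP-D3(BJ)/def2-SVP, and is set against the gas phase; the barrier is counted from the complex of the two partners; up to 0.5 kcal/mol counts as about the same. The calculation gives this step a barrier of 15.0 kcal/mol in the gas phase. In the conductor-like model acetonitrile raises the barrier by 0.1 kcal/mol and toluene raises it by 0.1 kcal/mol: both count as about the same as in the gas phase. The bromine stays on C7 in the drawn product, next to the new bond to O8. In SMD acetonitrile raises the barrier by 0.5 kcal/mol and toluene raises it by 0.8 kcal/mol: the first counts as about the same as in the gas phase. For toluene SMD leaves the barrier 0.7 kcal/mol above the conductor-like model's, the larger of the two gaps between the models. Charges are IAO charges. The labelled atoms are N1, C5 and O8 of the nitrile oxide and C7 and C9 of the quinone: C5-C9 and O8-C7 form, C5-N1 drops to a double bond, C9-C7 drops to a single bond, and N1-O8 is drawn as a single bond on both sides. At the transition state the labelled atoms bear 0.15 e less charge, signs aside, than at the reactant end of the path. In every 100 steps computed alike whose labelled atoms bear over 0.10 e less charge, signs aside, at the transition state, acetonitrile in the conductor-like model lowers the barrier in 30, raises it in 35 and leaves it about the same in 35: this step belongs to the 35 with about the same barrier; in SMD acetonitrile leaves this step's barrier about the same.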